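The aldehyde `C[C:5](=[CH2:7])[CH2:9][C:1](C)(C)[CH:4]=O` has two methyl groups on C1, the carbon next to the formyl carbon C4, and a methyl group on the alkene carbon C5. The step as drawn is `C[C:5](=[CH2:7])[CH2:9][C:1](C)(C)[CH:4]=O>>C[C:5]([CH3:7])=[CH2:9].C[C:1](C)=[C:4]=O`. Sorted by what happens to the bonds, this step stands with steps that start from one molecule, from two public data sets, recomputed at one level, in which likewise a carbon-hydrogen bond forms, a carbon-carbon bond breaks, a carbon-hydrogen bond breaks, two carbon-carbon single bonds become double bonds and a carbon-carbon double bond becomes a single bond. Of a structure only the changing bonds, and which of them have an atom in common, decide on membership; 10 non-hydrogen atoms is the largest member's size. C1 is a quaternary carbon: besides its two methyl groups it bears C4 and the methylene carbon C9. C4 carries the aldehyde hydrogen H4 and a doubly bonded oxygen. C9 links C1 to C5, and C5 is doubly bonded to the terminal methylene carbon C7. C4-H4 and C1-C9 break, and C7-H4 forms. At the saddle point, C1, C4, H4, C7, C5 and C9 make up a ring of six atoms. One molecule splits into two: C1 and C4 belong to one product, and C5, C7 and C9 to the other. C1-C4 rises to a double bond in the product `C[C:1](C)=[C:4]=O`, a ketene in which C4 bears the oxygen and C1 its two methyl groups. In the product `[CH2:9]=[C:5](C)[CH3:7]`, C5-C9 rises to a double bond and C5-C7 drops to a single bond, leaving C9 a methylene end and C7 a methyl group on C5. In this class one molecule passes through the saddle point; its barriers here are measured from the minimum at the reactant end of the path, at B3LYP-D3(BJ)/def2-SVP, gas phase, on that level's own geometries and harmonic frequencies. At absolute zero the vibrations still hold energy, the zero-point energy; its change up to the saddle point corrects the electronic barrier. This step's barrier: 63.2 kcal/mol in electronic energy, 58.9 kcal/mol with zero-point energy; the correction is -4.3 kcal/mol. Among 41 steps of this class the correction runs from -5.2 kcal/mol to -3.6 kcal/mol in four cases of five, with -4.3 kcal/mol as its median; the step told here lies inside that range. With only the electronic barrier of a further step in hand: take off 4.3 kcal/mol, keep 0.9 kcal/mol as margin; at least four of five counted steps lay inside. Checked on this step itself: 58.9 kcal/mol from the rule, 58.9 kcal/mol from the calculation, a distance of 0.0 kcal/mol, inside the margin. B3LYP-D3(BJ)/def2-SVP puts this step's electronic barrier too low: on the same geometries ωB97M-V/def2-TZVP gives 73.1 kcal/mol.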